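Student: How would someone who sees only the two structures size up this shift of the isopropenyl group, and what does the calculation say to each guess?

Let us begin with what the forecaster thought on a first look at `[H]/[C-:6]=C(\C)[N+:9]([C:4](=C)C)=[CH2:5]`. The forecaster pictured the step as a shift of an alkenyl group from the nitrogen to the carbanion carbon. What anyone can read off the drawing is this. C6 carries the formal negative charge and a hydrogen. It is joined by a double bond to a carbon that bears a methyl group, and that carbon is bonded to N9. N9 carries the formal positive charge, is doubly bonded to the methylene carbon C5, and holds the isopropenyl group through C4. In the product `C=[C:4](C)/[CH:6]=C(/C)[N:9]=[CH2:5]` both formal charges are gone. C4-N9 breaks, C4-C6 forms, and the nitrogen is left as a neutral imine nitrogen.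

From there the forecaster reasoned toward a barrier. It reasoned that C4 would have to swing across from N9 to C6 through a tight four-atom arrangement made of C6, the methyl-bearing carbon, N9 and C4. The forecaster judged such a passage to be cramped and awkward for the orbitals, so it expected a climb that would cost real effort yet remain passable. The forecaster thought that the methyl group on C4 would help the migrating carbon on its way. It also thought that the nitrogen would let C4 go willingly, since losing C4 should turn the iminium into a neutral imine.

On the look of the saddle point the forecaster argued in two directions. It expected a product lying well below the reactant, so the transition state should not come late. It reasoned further that the small ring would keep both partial bonds stretched to a like degree, so its guess for the position was central. For the lengths, the forecaster expected the new bond to be still clearly stretched, and it expected the breaking bond to be drawn out well past an ordinary single bond.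

Now to the calculation, geometry first. The new bond has to close a gap between two carbons that are not bonded in the reactant, and the optimised saddle point has C4-C6 at 1.97 Å at the transition state. For comparison, the same pair ends as C4-C6 at 1.47 Å at the product end of the path. The blind forecast of 2.10 Å for C4-C6 at the transition state is 0.13 Å longer than the calculated value and counts as a hit.

Next the bond to nitrogen. It starts as C4-N9 at 1.47 Å at the reactant end of the path, and at the top of the path one finds C4-N9 at 1.55 Å at the transition state. On this second distance, the forecast of 1.85 Å for C4-N9 is 0.30 Å longer than the calculated value.

Lengths tell only part of how far each bond has come, and bond orders tell the rest. A word on the terms: bond orders are Wiberg bond orders in the IAO basis and charges are IAO charges, at B3LYP-D3(BJ)/def2-SVP. At the saddle point the two partial bonds appear as C4-C6 with a bond order of 0.49 at the transition state and C4-N9 with a bond order of 0.80. Put as progress, C4-C6 stands at 43% of its change in bond order, while C4-N9 stands at 14% of its change in bond order. For the pair, the two forming and breaking bonds have made 29% of their change in bond order on average. The carbanion carbon can be followed alongside: it goes from a charge of -0.48 e on C6 at the reactant end of the path to a charge of -0.28 e on C6 at the transition state. Where along the path does that place the saddle point? The blind forecast that the transition state would be central does not hold: the saddle point is early.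

That leaves the energies, and a convention is needed before any is named: barriers are counted from the minimum at the reactant end of the path; unless something else is named they are given in electronic energy, in the gas phase, at ωB97M-V/def2-TZVP//B3LYP-D3(BJ)/def2-SVP. The two ends of the path are separated by a -69.9 kcal/mol reaction energy in electronic energy between the minima at the two ends of the path at ωB97M-V/def2-TZVP//B3LYP-D3(BJ)/def2-SVP in the gas phase. For the climb itself the calculation arrives at a barrier in electronic energy above the minimum at the reactant end of the path at ωB97M-V/def2-TZVP//B3LYP-D3(BJ)/def2-SVP in the gas phase that comes to 12.6 kcal/mol. As to the height, the blind forecast of 28.0 kcal/mol for the barrier in electronic energy above the minimum at the reactant end of the path at ωB97M-V/def2-TZVP//B3LYP-D3(BJ)/def2-SVP in the gas phase lies 15.4 kcal/mol over the calculated value.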